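What can be trusted before any energy is named? The drawing can. `Cl[c:1]1o[cH:3][cH:5][cH:8]1` has chlorine on C1, right beside the ring oxygen, and hydrogen on C3, the other carbon bonded to that oxygen. `CC(=O)/[CH:6]=[CH:9]/Cl` has an acetyl group on C6 and chlorine on C9, at the two ends of its double bond. These four carbons are the reacting atoms, and the first thing to settle is how they can pair.

Two pairings exist. On the meta paths C1-C9 and C3-C6 form, and the two carbons that carry chlorine become neighbours. On the ortho paths C1-C6 and C3-C9 form. Each pairing comes in an endo and an exo form. Endo meta gives `CC(=O)[C@@H:6]1[C@@H:3]2[CH:5]=[CH:8][C@@:1](Cl)(O2)[C@H:9]1Cl`, exo ortho gives `CC(=O)[C@H:6]1[C@H:9](Cl)[C@@H:3]2[CH:5]=[CH:8][C@@:1]1(Cl)O2`, endo ortho gives `CC(=O)[C@H:6]1[C@H:9](Cl)[C@H:3]2[CH:5]=[CH:8][C@:1]1(Cl)O2`, and exo meta gives `CC(=O)[C@@H:6]1[C@H:3]2[CH:5]=[CH:8][C@:1](Cl)(O2)[C@H:9]1Cl`. On all four paths the reacting atoms form a ring of six atoms at the transition state, and C8-C5 rises to a double bond, while C6-C9, C1-C8 and C3-C5 drop to single bonds.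

What could separate the four? The forecaster reasoned that the acetyl group would polarise the double bond and leave C9 as the more electrophilic end. It reasoned that C3 would carry the largest lobe of the occupied orbital of the furan. The forecaster expected that pairing these two ends would join C3 to C9 and C1 to C6. Both meta paths should lie higher, with mismatched ends and with two chlorines on adjacent carbons. The forecaster thought that the acetyl group on the endo paths would draw stabilisation from the furan pi system. The endo path should then lie below the exo path in each pair. The forecaster judged that the barriers would rise in the order endo ortho, exo ortho, endo meta, exo meta.

Energies are given in electronic energy at ωB97M-V/def2-TZVP//B3LYP-D3(BJ)/def2-SVP in the gas phase, unless something else is named, and a barrier is counted from the separated molecules. As to the barriers of the four paths, the blind forecast that the barriers would rise in the order the endo ortho path, the exo ortho path, the endo meta path and the exo meta path holds as far as the calculation tells them apart: in rising order of the barrier in electronic energy above the separated molecules at ωB97M-V/def2-TZVP//B3LYP-D3(BJ)/def2-SVP in the gas phase: the endo ortho path, 18.0 kcal/mol; the exo meta path, 19.8 kcal/mol, and the exo ortho path, 19.9 kcal/mol, and the endo meta path, 20.1 kcal/mol, about the same.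

Which paths does the calculation set against each other, and with what gap? The endo ortho path is favoured over the exo meta path, of the paths computed. In numbers, the barrier in electronic energy above the separated molecules at ωB97M-V/def2-TZVP//B3LYP-D3(BJ)/def2-SVP in the gas phase of the endo ortho path lies 1.8 kcal/mol below that of the exo meta path. For the exo ortho path, the barrier in electronic energy above the separated molecules at ωB97M-V/def2-TZVP//B3LYP-D3(BJ)/def2-SVP in the gas phase of the endo ortho path lies 1.9 kcal/mol below that of the exo ortho path. For the endo meta path, the barrier in electronic energy above the separated molecules at ωB97M-V/def2-TZVP//B3LYP-D3(BJ)/def2-SVP in the gas phase of the endo ortho path lies 2.1 kcal/mol below that of the endo meta path. Across the series the calculation comes to a range of 2.1 kcal/mol between the lowest and the highest value of the barrier in electronic energy above the separated molecules at ωB97M-V/def2-TZVP//B3LYP-D3(BJ)/def2-SVP in the gas phase in the series.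

What do the transition states themselves look like? Take the distances of the forming bonds, beginning with the ortho paths. C3-C9 at the transition state of the endo ortho path, 1.92 Å, is shorter than C1-C6, 2.42 Å. C1-C6 at the transition state of the exo ortho path, 2.44 Å, is longer than C3-C9, 1.94 Å. Now the meta paths. C1-C9 at the transition state of the endo meta path, 2.02 Å, is shorter than C3-C6, 2.24 Å. C1-C9 at the transition state of the exo meta path, 2.01 Å, is shorter than C3-C6, 2.27 Å.

Distances are one measure, and a sceptic wants a second. Bond orders are Wiberg bond orders in the IAO basis, at B3LYP-D3(BJ)/def2-SVP. How far have the forming bonds come on that measure? C3-C9 is further along than C1-C6 at the transition state of the endo ortho path, and at the transition state of the exo ortho path, C1-C6 is less advanced than C3-C9. On average the two forming bonds stand at 43% of their change in bond order at the transition state of the endo ortho path, and on average the two forming bonds stand at 42% of their change in bond order at the transition state of the exo ortho path. On average the two forming bonds stand at 44% of their change in bond order at the transition state of the exo meta path, and on average the two forming bonds stand at 46% of their change in bond order at the transition state of the endo meta path. Where does each saddle point stand on its path? The transition state is central in all four paths. And how even is the pair of forming bonds? In rising order of the synchronicity at the transition state: the endo ortho path, 0.66, and the exo ortho path, 0.68, about the same; the exo meta path, 0.84, and the endo meta path, 0.86, about the same.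

Do the barriers depend on the method of the energy? One check is a barrier on the endo meta path of 16.7 kcal/mol in electronic energy above the separated molecules at B3LYP-D3(BJ)/def2-SVP in the gas phase. Beside it stands a barrier on the exo ortho path of 15.2 kcal/mol in electronic energy above the separated molecules at B3LYP-D3(BJ)/def2-SVP in the gas phase. Next comes a barrier on the endo ortho path of 13.4 kcal/mol in electronic energy above the separated molecules at B3LYP-D3(BJ)/def2-SVP in the gas phase. The set closes with a barrier on the exo meta path of 16.4 kcal/mol in electronic energy above the separated molecules at B3LYP-D3(BJ)/def2-SVP in the gas phase.

What remains to be asked is where the products lie against the starting molecules. In rising order of the reaction energy in electronic energy between the separate, relaxed molecules of the two sides at ωB97M-V/def2-TZVP//B3LYP-D3(BJ)/def2-SVP in the gas phase: the endo ortho path, -16.7 kcal/mol, and the exo meta path, -16.0 kcal/mol, and the exo ortho path, -16.0 kcal/mol, about the same; the endo meta path, -14.9 kcal/mol.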